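The forecaster in this case could see the structures, the list of bonds that change, the level and the medium; it could see no number of the calculation, neither an energy nor a distance. The reaction as drawn is `C[C@H:7]([C:5]#[N:9])[C:1]#[CH:6]>>C[CH:7]=[C:1]=[CH:6][N+:9]#[C-:5]`. C7 carries a methyl group, a hydrogen, the cyano group and the alkyne, and C1 stands between C7 and the terminal carbon C6. Across the arrow, C7-C5 breaks and C6-N9 forms: the cyano group leaves C7 through its carbon C5 and arrives at the terminal carbon C6 through its nitrogen N9. In the same step C7-C1 rises to a double bond and C1-C6 drops to a double bond, so that C7, C1 and C6 form an allene and the group on C6 is an isonitrile. The atoms C7, C1, C6, N9 and C5 are the reacting atoms, and at the transition state they form a ring of five atoms.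

The forecaster reasoned that an isonitrile would lie above the corresponding nitrile, and it judged that the allene and the alkyne would be roughly comparable. The forecaster concluded that the step should be clearly endothermic. It reasoned that the nitrile would be a poor migrating partner. It expected the bond to C5 to be strong. It thought that nitrogen would have to bond while the carbon-nitrogen triple bond reorganised. It argued that a nearly linear nitrile inside a five-membered array would be awkward. The forecaster inferred a barrier from these costs. The forecaster judged that an endothermic step should have a late transition state. It expected C7-C5 to be already much stretched and the new C6-N9 bond to be fairly advanced.

Throughout, barriers are counted from the minimum at the reactant end of the path; unless something else is named they are given in electronic energy, in the gas phase, at M06-2X/def2-TZVP//B3LYP-D3(BJ)/def2-SVP. The energy balance of the shift comes out as a reaction energy of 15.1 kcal/mol in electronic energy between the minima at the two ends of the path at M06-2X/def2-TZVP//B3LYP-D3(BJ)/def2-SVP in the gas phase. For the climb itself the calculation gives a 97.7 kcal/mol barrier in electronic energy above the minimum at the reactant end of the path at M06-2X/def2-TZVP//B3LYP-D3(BJ)/def2-SVP in the gas phase. The blind forecast of 52.0 kcal/mol for the barrier in electronic energy above the minimum at the reactant end of the path at M06-2X/def2-TZVP//B3LYP-D3(BJ)/def2-SVP in the gas phase lies 45.7 kcal/mol under the calculated value.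

Next come the distances. The bond to be broken starts as C7-C5 measuring 1.48 Å at the reactant end of the path, and the path carries it to C7-C5 measuring 2.51 Å at the transition state. The forecast of 2.10 Å for C7-C5 is 0.41 Å shorter than the calculated value. The new bond ends as C6-N9 measuring 1.38 Å at the product end of the path, and on the way there stands C6-N9 measuring 2.31 Å at the transition state. The forecast of 1.95 Å for C6-N9 is 0.36 Å shorter than the calculated value.

How far each bond has come is a question of bond order, and here by bond order is meant the Wiberg bond order in the IAO basis, by charge the IAO charge, at B3LYP-D3(BJ)/def2-SVP. The pair that forms and breaks stands at C6-N9 with a bond order of 0.17 at the transition state and C7-C5 with a bond order of 0.23. The remaining three bonds of the ring show C5-N9 with a bond order of 2.73, C7-C1 with a bond order of 1.44 and C1-C6 with a bond order of 2.33. On the cyano carbon the calculation has a charge of 0.13 e on C5 at the reactant end of the path, set beside a charge of -0.24 e on C5 at the transition state. For the nitrogen of that group the corresponding pair is a charge of -0.22 e on N9 at the reactant end of the path and a charge of -0.37 e on N9 at the transition state. C6-N9 has covered 16% of the way to its product bond order, while C7-C5 has covered 78% of the way to its product bond order. The two forming and breaking bonds have made 47% of their change in bond order on average. The blind forecast that the transition state would be late does not hold: the saddle point is central.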